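A first look at the structures takes in a four-membered ring on the left and an open chain on the right: `C[C:8]1=[C:3](C)[C@@H:6](C(F)F)[C:7]1=O>>C[C:8](/[C:3](C)=[CH:6]\C(F)F)=[C:7]=O`. The step drawn here, read from left to right, is an electrocyclic ring opening of a cyclobutenone to a vinylketene. In the ring, the carbonyl carbon C7 is bonded to C8 and to C6. C6 carries the difluoromethyl group, while C8 and C3 share the ring double bond and each carry a methyl group. Read from left to right, C7-C6 breaks, C3-C6 rises to a double bond, C7-C8 rises to a double bond, and C8-C3 drops to a single bond.

The forecaster reasoned that the two methyl groups should lower the barrier slightly by stabilising the developing conjugated ketene. The difluoromethyl group was thought to be the group that governs the sense of rotation. The forecaster pictured that group turning inward toward the forming ketene. That sense of rotation should be the disfavoured one, because the filled carbon-fluorine framework would repel the occupied orbital of the breaking bond. The forecaster expected a penalty from this on top of the intrinsic barrier. The forecaster judged the step costly in itself, because a strong bond would be lost and a ketene formed from a cyclic ketone. The forecaster inferred a value for the barrier from these considerations. The forecaster assumed that the breaking bond would be stretched beyond a normal single bond and remain partly intact at the transition state, since the new pi bonds would be only partly formed. The forecaster guessed a definite length for C7-C6 from this picture. The step should be somewhat uphill and its orbital reorganisation concerted, so the transition state should be central.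

The calculation now takes over. Energies are given in electronic energy at PBE0-D3(BJ)/def2-SVP//B3LYP-D3(BJ)/def2-SVP in the gas phase, unless something else is named, and a barrier is counted from the minimum at the reactant end of the path. Along the computed route from ring to chain, the path has a single stage. Between ring and chain the calculation finds a reaction energy of 14.9 kcal/mol in electronic energy between the minima at the two ends of the path at PBE0-D3(BJ)/def2-SVP//B3LYP-D3(BJ)/def2-SVP in the gas phase.

The medium is the next question. Going from the gas phase to the SMD (solvation model based on density) continuum model of acetonitrile at B3LYP-D3(BJ)/def2-SVP, in electronic energy, raises the barrier, counted from the reactant at its lowest located minimum, by 1.5 kcal/mol. For the other solvent, going from the gas phase to a conductor-like polarizable continuum model of toluene at B3LYP-D3(BJ)/def2-SVP, in electronic energy, moves the barrier, counted from the reactant at its lowest located minimum, by 0.7 kcal/mol, which counts as about the same.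

The height of the saddle point can then be followed from one method to the next. Here the barrier in electronic energy above the minimum at the reactant end of the path in the gas phase, always with the saddle point and the minima on both sides as optimised at B3LYP-D3(BJ)/def2-SVP, comes to 29.9 kcal/mol at B3LYP-D3(BJ)/def2-SVP, 30.9 kcal/mol at B3LYP/6-31G(d), 27.8 kcal/mol at B3LYP-D3(BJ)/def2-TZVP, 32.4 kcal/mol at ωB97M-V/def2-TZVP and 33.5 kcal/mol at PBE0-D3(BJ)/def2-SVP. The blind forecast of 33.0 kcal/mol for the barrier in electronic energy above the minimum at the reactant end of the path at PBE0-D3(BJ)/def2-SVP//B3LYP-D3(BJ)/def2-SVP in the gas phase was 0.5 kcal/mol too low, which counts as a hit.

The geometry of the breaking bond comes next. The optimised structures have a C7-C6 distance of 1.57 Å at the reactant end of the path and a C7-C6 distance of 2.23 Å at the transition state. The forecast of 2.12 Å for C7-C6 was 0.11 Å too short, which counts as a hit.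

The electrons remain to be followed, and the charges are IAO charges and the bond orders are of Wiberg's kind, in the IAO basis, at B3LYP-D3(BJ)/def2-SVP. The carbonyl carbon appears as C7 with a charge of 0.37 e at the reactant end of the path, set beside C7 with a charge of 0.41 e at the transition state. At the other end of the breaking bond, the calculation has C6 with a charge of -0.20 e at the reactant end of the path, set beside C6 with a charge of -0.30 e at the transition state.

The bonds of the saddle point complete the account. The breaking bond carries a bond order of 0.33 for C7-C6. The three bonds of the rearranging carbon chain stand at a bond order of 1.35 for C7-C8, a bond order of 1.35 for C3-C6 and a bond order of 1.34 for C8-C3. C7-C6 has made 67% of its change in bond order. The blind forecast that the transition state would be central does not hold: the transition state is late.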